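I read the drawing. The step is `C[C:1](C)=[O+:7][O-:5].FC(F)(F)CC[SH:3]>>C[C:1](C)([O:7][OH:5])[S:3]CCC(F)(F)F`. C1 carries two methyl groups and a double bond to O7. O7 carries O5, which is a terminal oxygen. The formal plus stands on O7 and the formal minus on O5. In the other molecule, S3 carries H3 and a chain of two methylene groups, and that chain ends in a trifluoromethyl group.

As drawn, from left to right, this step is an addition of the S-H bond of a single thiol molecule across a carbonyl oxide, computed in the gas phase. Partner A is `C[C:1](C)=[O+:7][O-:5]`, which bears C1, O5 and O7, and partner B is `FC(F)(F)CC[SH:3]`, which bears S3 and H3.

Now the bookkeeping. C1-S3 forms. O5-H3 forms. S3-H3 breaks. C1-O7 drops to a single bond. In the product, C1 holds two methyl groups, O7 and S3, and O5 holds the former H3.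

Three questions stand open. How far apart are the reacting atoms at the saddle point? How far has each bond come there? What do the two bonds to H3 do along the path?

I take the geometry. The optimised structure has lengths of 2.68 Å for C1-S3 and 1.48 Å for O5-H3 and 1.48 Å for S3-H3 at the transition state. Beside those I put S3-H3 at 1.37 Å at the reactant end of the path and C1-S3 at 1.88 Å at the product end of the path. The saddle point has a single imaginary frequency of 435i cm-1. O5-H3 makes up 69% of the stretching of the three forming and breaking bonds in the imaginary mode.

Lengths alone leave the progress open, and I need a measure. Bond orders are Wiberg bond orders in the IAO basis and charges are IAO charges, at B3LYP-D3(BJ)/def2-SVP. On average the three forming and breaking bonds stand at 25% of their change in bond order at the transition state, and the saddle point is early. What about the double bond at C1? The saddle point has C1-O7 with a bond order of 1.38 at the transition state. And H3? Along the path O5-H3 and S3-H3 change together, and at the transition state, O5-H3 and S3-H3 are about equally far along. The path has a single stage.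

Which partner gives electrons? I start with the orbitals: The gap from the HOMO of partner A to the LUMO of partner B at B3LYP-D3(BJ)/def2-SVP, 6.4 eV, is larger than the gap from the HOMO of partner B to the LUMO of partner A at B3LYP-D3(BJ)/def2-SVP, 5.2 eV. At the saddle point I find a net charge of 0.01 e on partner A at the transition state and a net charge of -0.01 e on partner B at the transition state.

Now I turn to energies. Here the level is ωB97M-V/def2-TZVP//B3LYP-D3(BJ)/def2-SVP in the gas phase, energies are told in electronic energy and a barrier is measured from the separated molecules, save where something else is named. What does it cost to bend each partner into shape? The electronic distortion energy of partner B at B3LYP-D3(BJ)/def2-SVP in the gas phase, 5.0 kcal/mol, is smaller than that of partner A, 9.8 kcal/mol. Against that cost stands an electronic interaction energy of -24.8 kcal/mol between the two distorted partners at the transition state at B3LYP-D3(BJ)/def2-SVP in the gas phase.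

How high is the barrier? The calculation puts the step at a barrier of -4.0 kcal/mol above the separated molecules, in electronic energy at ωB97M-V/def2-TZVP//B3LYP-D3(BJ)/def2-SVP in the gas phase. Beside it stands a barrier of 6.1 kcal/mol above the complex of the two partners, in electronic energy at ωB97M-V/def2-TZVP//B3LYP-D3(BJ)/def2-SVP in the gas phase. The minus sign means that the saddle point lies below the separated molecules, which first bind to a complex 10.1 kcal/mol below them.

Where does the step end? It ends with a reaction energy that comes to -42.9 kcal/mol between the separate, relaxed molecules of the two sides, in electronic energy at ωB97M-V/def2-TZVP//B3LYP-D3(BJ)/def2-SVP in the gas phase.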